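What does putting a difluoromethyl group in place of the 3-furyl group on the alkyne do to this ring closure?

Start with the drawing of the 3-furyl case: `C=C/[CH:5]=[N+:1](\C)[CH2-:4].C[C:2]#[C:8]c1ccoc1>>C=C[C@H:5]1[N:1](C)[CH2:4][C:2](C)=[C:8]1c1ccoc1`. The first partner, `C=C/[CH:5]=[N+:1](\C)[CH2-:4]`, has a vinyl group on C5, a methyl group on N1 and a bare methylene end at C4. The alkyne `C[C:2]#[C:8]c1ccoc1` has a methyl group on C2 and the 3-furyl ring on C8. Its counterpart in the other member is `C[C:2]#[C:8]C(F)F`. Two bonds form, C5-C8 and C4-C2, and they close a ring of five atoms. C5-N1 drops to a single bond, and the triple bond C8-C2 becomes a double bond in the ring. The one change sits on C8, an atom that gains a bond.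

The forecaster reasoned from the structures alone that the alkyne would accept electrons from the first partner. It reasoned that the barrier should depend on how low the alkyne's empty orbital sits and how well the group on C8 could accommodate charge. The forecaster expected the difluoromethyl group to pull density out of the triple bond and to stabilize negative charge on C8. That compact group should also leave the approach of C5 open. The forecaster thought that the 3-furyl ring would offer some conjugation but would push density toward the alkyne. It also expected a cost from twisting that ring into conjugation next to C5. The forecaster concluded that the difluoromethyl alkyne would have the lower barrier, and that the gap would be of a definite, stated size.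

Unless the sentence names something else, read every energy as electronic energy at ωB97M-V/def2-TZVP on geometries from B3LYP-D3(BJ)/def2-SVP in the gas phase and every barrier as measured from the complex of the two partners. The blind forecast that the difluoromethyl member would have the lower barrier holds: the barrier in electronic energy above the complex of the two partners at ωB97M-V/def2-TZVP//B3LYP-D3(BJ)/def2-SVP in the gas phase for the 3-furyl member, 8.0 kcal/mol, is higher than that for the difluoromethyl member, 5.3 kcal/mol. As for the size, the blind forecast of 2.0 kcal/mol for the gap by which the difluoromethyl member would lie below the other, both barriers taken in electronic energy above the complex of the two partners at ωB97M-V/def2-TZVP//B3LYP-D3(BJ)/def2-SVP in the gas phase, came out 0.7 kcal/mol too small, which counts as a hit. In the calculation, the barrier in electronic energy above the complex of the two partners at ωB97M-V/def2-TZVP//B3LYP-D3(BJ)/def2-SVP in the gas phase of the difluoromethyl member lies 2.7 kcal/mol below that of the 3-furyl member.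

Now to each transition state and the two new bonds, C5-C8 at the group's own carbon and C4-C2 at the methyl-bearing carbon. By bond order is meant the Wiberg bond order in the IAO basis, by charge the IAO charge, at B3LYP-D3(BJ)/def2-SVP. The transition state is early in both members. In the forming ring, the two members are about the same in the share of its change in bond order that C5-C8 has made, the share of its change in bond order that C4-C2 has made, the charge on C5 and the charge on C4, all at the transition state.

Next come the two alkyne carbons. At C8, which carries the group, the charge on C8 at the transition state of the 3-furyl member, -0.10 e, is more positive than that at the transition state of the difluoromethyl member, -0.15 e. At its neighbour, the charge on C2 at the transition state of the 3-furyl member, -0.06 e, is more negative than that at the transition state of the difluoromethyl member, -0.03 e.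

Where does the step end? The 3-furyl member closes to `C=C[C@@H]1C(c2ccoc2)=C(C)CN1C`, and the difluoromethyl member closes to `C=C[C@@H]1C(C(F)F)=C(C)CN1C`. Between these ends and their starting points, the reaction energy in electronic energy between the minima at the two ends of the path at ωB97M-V/def2-TZVP//B3LYP-D3(BJ)/def2-SVP in the gas phase for the 3-furyl member, -73.8 kcal/mol, is higher than that for the difluoromethyl member, -75.9 kcal/mol.

One more pair of barriers remains to compare. The 3-furyl member has a barrier of 6.2 kcal/mol in electronic energy above the complex of the two partners at B3LYP-D3(BJ)/def2-SVP in the gas phase for the 3-furyl member. The difluoromethyl member has a barrier of 5.3 kcal/mol in electronic energy above the complex of the two partners at B3LYP-D3(BJ)/def2-SVP in the gas phase for the difluoromethyl member.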